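`C[C@:8]1(c2ccc([N+](=O)[O-])cc2)[CH:3]=[CH:2][CH2:1][S:9]1(=O)=O`

I look at the drawn ring first. It has five atoms: S9, C1, C2, C3 and C8. S9 carries two oxygens and is bonded to both C1 and C8. C8 bears a methyl group and a para-nitrophenyl group. C1 is a plain methylene. C3 and C2 share the ring's double bond. The reaction as drawn runs `C[C@:8]1(c2ccc([N+](=O)[O-])cc2)[CH:3]=[CH:2][CH2:1][S:9]1(=O)=O>>C/[C:8](c1ccc([N+](=O)[O-])cc1)=[CH:3]\[CH:2]=[CH2:1].O=[S:9]=O`. As drawn, from left to right, this step is a cheletropic loss of sulfur dioxide from a 3-sulfolene to a diene.

I read the changes off the two sides. C8-S9 breaks. C1-S9 breaks. S9 leaves with its two oxygens. C8-C3 rises to a double bond. C2-C1 rises to a double bond. C3-C2 drops to a single bond. So the ring opens, and a chain of four carbons remains, running from C8 to C1. C8 keeps its methyl group and its aryl ring.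

What should this cost? What should it return? The forecaster reasoned that two fairly weak carbon-sulfur bonds would be traded for a conjugated diene and a very stable sulfur dioxide. It reasoned that the new double bond at C8 would come into conjugation with the nitro-aryl ring. The forecaster expected this to lower the product energy and ease the cleavage of C8-S9. The forecaster thought the nitro group would soften the barrier somewhat. The forecaster expected a slightly exothermic reaction energy in electronic terms.

Now I fix my terms. Energies are given in electronic energy at ωB97M-V/def2-TZVP//B3LYP-D3(BJ)/def2-SVP in the gas phase, unless something else is named, and a barrier is counted from the reactant at its lowest located minimum.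

I go to the saddle point. The calculation puts there a barrier of 32.6 kcal/mol in electronic energy above the reactant at its lowest located minimum at ωB97M-V/def2-TZVP//B3LYP-D3(BJ)/def2-SVP in the gas phase. The blind forecast of 33.0 kcal/mol for the barrier in electronic energy above the reactant at its lowest located minimum at ωB97M-V/def2-TZVP//B3LYP-D3(BJ)/def2-SVP in the gas phase came out 0.4 kcal/mol too high, which counts as a hit.

Next I ask where the count starts. The path has a minimum at its reactant end, and that is a starting point of its own. From that point I get a barrier of 32.6 kcal/mol in electronic energy above the minimum at the reactant end of the path at ωB97M-V/def2-TZVP//B3LYP-D3(BJ)/def2-SVP in the gas phase.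

Now I keep these geometries and change only the level. The barrier in electronic energy above the reactant at its lowest located minimum in the gas phase, always with the saddle point and the minima on both sides as optimised at B3LYP-D3(BJ)/def2-SVP, comes to 18.1 kcal/mol at B3LYP-D3(BJ)/def2-SVP, 19.3 kcal/mol at B3LYP/6-31G(d), 22.1 kcal/mol at B3LYP-D3(BJ)/def2-TZVP, 29.9 kcal/mol at PBE0-D3(BJ)/def2-TZVP and 32.6 kcal/mol at ωB97M-V/def2-TZVP.

I take each change against the geometry's own level, one at a time. First, in electronic energy in the gas phase, the change from B3LYP-D3(BJ)/def2-SVP to B3LYP/6-31G(d)//B3LYP-D3(BJ)/def2-SVP raises the barrier, counted from the reactant at its lowest located minimum, by 1.2 kcal/mol. Second, in electronic energy in the gas phase, the change from B3LYP-D3(BJ)/def2-SVP to B3LYP-D3(BJ)/def2-TZVP//B3LYP-D3(BJ)/def2-SVP raises the barrier, counted from the reactant at its lowest located minimum, by 4.0 kcal/mol. Third, in electronic energy in the gas phase, the change from B3LYP-D3(BJ)/def2-SVP to PBE0-D3(BJ)/def2-TZVP//B3LYP-D3(BJ)/def2-SVP raises the barrier, counted from the reactant at its lowest located minimum, by 11.8 kcal/mol.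

Where does the step lead? I take the two ends of the path first. The calculation returns a -1.6 kcal/mol reaction energy in electronic energy between the minima at the two ends of the path at B3LYP-D3(BJ)/def2-SVP in the gas phase. Beside it I set a 10.9 kcal/mol reaction energy in electronic energy between the minima at the two ends of the path at ωB97M-V/def2-TZVP//B3LYP-D3(BJ)/def2-SVP in the gas phase. The two products, each relaxed on its own, come next. That gives a 13.6 kcal/mol reaction energy in electronic energy between the separate, relaxed molecules of the two sides at ωB97M-V/def2-TZVP//B3LYP-D3(BJ)/def2-SVP in the gas phase. The blind forecast of -4.0 kcal/mol for the reaction energy in electronic energy between the separate, relaxed molecules of the two sides at ωB97M-V/def2-TZVP//B3LYP-D3(BJ)/def2-SVP in the gas phase came out 17.6 kcal/mol too low.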